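`[H]/N=[C:7]1\C[CH:6]=[N:2][C:9]1=O`

The ring of reacting atoms at the saddle point has four atoms, C7, C6, N2 and C9, and the step is `[H]/N=[C:7]1\C[CH:6]=[N:2][C:9]1=O>>[H]/N=[C:7]1\C[CH:6]1[N:2]=[C:9]=O`. A class here gathers steps in which the same bonds change; in this step a carbon-carbon bond forms, a carbon-carbon bond breaks, a carbon-nitrogen single bond becomes a double bond and a carbon-nitrogen double bond becomes a single bond; its fellow members are steps that start from one molecule, from two public data sets, recomputed here. For the class it counts which bonds change and which of them share an atom, nothing else in the molecule; no member has more than 10 non-hydrogen atoms.

The reactant is a single five-membered ring made of C7, a methylene carbon, C6, N2 and C9. C7 carries an exocyclic imine nitrogen with its hydrogen, and it is bonded to the methylene carbon and to C9. C9 is a carbonyl carbon, doubly bonded to its oxygen and singly bonded to N2. C6 carries one hydrogen, is bonded to the methylene carbon and is doubly bonded to N2, and N2 carries no hydrogen. The methylene carbon is the one ring atom outside the reacting four, and it is bonded to both C7 and C6. C7-C6 forms, and C9-C7 breaks. C9-N2 rises to a double bond, and C6-N2 drops to a single bond. New in the product is a three-membered ring of C7, the methylene carbon and C6. C7 now bears its imine nitrogen and two ring bonds. C6 bears its hydrogen and, outside the ring, N2. C9 is now the middle carbon of an isocyanate group, doubly bonded to N2 and to its oxygen.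

In this class one molecule passes through the saddle point; its barriers here are measured from the minimum at the reactant end of the path, at B3LYP-D3(BJ)/def2-SVP, on that level's own geometries and harmonic frequencies, the gas ideal at 1 atm, 298.15 K. A free energy of activation holds more than the electronic barrier: the changes in zero-point energy and thermal enthalpy, and the entropy change times minus the temperature. In free energy the barrier of this step reads 79.0 kcal/mol, in electronic energy 82.2 kcal/mol: they differ by the correction, -3.2 kcal/mol. -0.4 kcal/mol is the entropy term by itself: translation and nearly all rotation of the single molecule carry through to the saddle point unchanged. 139 of this class's steps give a median correction of -2.2 kcal/mol; their middle four fifths span -4.0 kcal/mol to -0.6 kcal/mol; the step told here lies inside that range. To estimate a further step of this class, take 2.2 kcal/mol off its electronic barrier and expect to be within 1.8 kcal/mol, as for at least four in five counted steps. Tried on this step: 82.2 kcal/mol with 2.2 kcal/mol taken off comes to 80.0 kcal/mol; the calculation gives 79.0 kcal/mol: 1.0 kcal/mol off, inside the margin.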